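I begin at the reactant end of the path. Two molecules stand there, and I read them as drawn. One is `C[C:8](C)=[O+:7][O-:2]`: C8 carries two methyl groups and a double bond to O7, O7 carries the positive formal charge, and O2 at the terminus carries the negative one. The other is `CC(C)CC[SH:6]`: S6 carries H6 and a branched chain of five carbons. The whole step as drawn is `C[C:8](C)=[O+:7][O-:2].CC(C)CC[SH:6]>>CC(C)CC[S:6][C:8](C)(C)[O:7][OH:2]`. The step drawn here, read from left to right, is an addition of the S-H bond of a single thiol molecule across a carbonyl oxide, computed in the gas phase.

Now I write down what must change. S6 has to bond to C8, so C8-S6 forms. H6 has to leave S6 for O2, so O2-H6 forms and S6-H6 breaks. C8-O7 drops to a single bond. In the product S6 is joined to C8, C8 to O7, O7 to O2, and O2 to the former H6. Both formal charges are gone. The chain on S6 and the two methyl groups on C8 stay as they are. That settles the bookkeeping.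

Now I fix my terms. The level is B3LYP-D3(BJ)/def2-SVP in the gas phase, the energies are given in electronic energy and a barrier is counted from the complex of the two partners, unless something else is named. The charges are IAO charges and the bond orders are of Wiberg's kind, in the IAO basis.

I follow the path now, and I watch C8-S6, O2-H6 and S6-H6. 26% into the stretch of the path in which the bonds change, the electronic energy at B3LYP-D3(BJ)/def2-SVP in the gas phase stands at 3.1 kcal/mol above the complex of the two partners; C8-S6 is 2.69 Å long (bond order 0.20), O2-H6 is 1.64 Å long (0.18), S6-H6 is 1.43 Å long (0.79).

Where does the transition state lie? The transition state lies at 31% of the stretch of the path in which the bonds change.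

How high does it stand? The climb comes out as a 3.2 kcal/mol barrier above the complex of the two partners, in electronic energy at B3LYP-D3(BJ)/def2-SVP in the gas phase. Beside it stands a 5.6 kcal/mol barrier above the complex of the two partners, in electronic energy at ωB97M-V/def2-TZVP//B3LYP-D3(BJ)/def2-SVP in the gas phase.

I turn to the bonds. How far have the three of them come at that saddle point? At the transition state the three forming and breaking bonds stand, on average, at 24% of their change in bond order; under 40% counts as early and over 60% as late, so it is early; the per cent of the stretch measures something else, the place on the way.

Do O2-H6 and S6-H6 change together or one after the other? Along the path O2-H6 and S6-H6 change together.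

Which of those two stands further along at the transition state? O2-H6 and S6-H6 are about equally far along at the transition state.

Where does each of the three bonds reach half of its change? O2-H6 reaches half of its change at 38% of the stretch of the path in which the bonds change, S6-H6 reaches half of its change at 39% of that stretch, and C8-S6 reaches half of its change at 42% of that stretch.

The path runs in one stage.

I go on to the close of that stretch. I read C8-S6, O2-H6 and S6-H6 once more. 100% into the stretch of the path in which the bonds change, the electronic energy at B3LYP-D3(BJ)/def2-SVP in the gas phase stands at 25.7 kcal/mol below the complex of the two partners; C8-S6 is 1.98 Å long (bond order 0.88), O2-H6 is 0.99 Å long (0.78), S6-H6 is 2.20 Å long (0.10).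

The path goes on beyond the point at 100% of that stretch: the energy there is still 4.2 kcal/mol above the minimum at the product end of the path. The calculation gives a reaction energy of -29.9 kcal/mol between the minima at the two ends of the path, in electronic energy at B3LYP-D3(BJ)/def2-SVP in the gas phase.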